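Groups at the reacting atoms, read straight off the drawing: `COC(=O)[CH:9]=[N+:6]=[N-:2].C/[N:3]=[CH:8]/CC(F)F>>COC(=O)[C@@H:9]1[N:6]=[N:2][N:3](C)[C@@H:8]1CC(F)F`. As drawn, from left to right, this step is a 1,3-dipolar cycloaddition of a diazo compound to an imine.

Diazo partner first: this is methyl diazoacetate. C9 carries one hydrogen and the methyl ester group, whose carbonyl carbon is bonded straight to C9, and C9 is double-bonded to N6. N6 bears a formal plus charge and has N2 as its other neighbour. N2 is the terminal nitrogen, bears a formal minus charge and has no substituent at all.

Now the imine. Its double bond joins C8 and N3. N3 carries a methyl group and nothing else. C8 carries one hydrogen and a difluoroethyl chain: a methylene group bonded to C8, then a carbon with two fluorines and one hydrogen. Note for later: the fluorines stand two carbons out from C8, on no reacting atom.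

Bonds to track. Two bonds form: C9-C8 joins the diazo carbon to the imine carbon, and N2-N3 joins the terminal nitrogen to the imine nitrogen. C9-N6 drops to a single bond, and C8-N3 drops to a single bond. N6-N2 is drawn as a double bond on both sides of the arrow. Nothing leaves: every atom of both molecules ends up in the one product.

The product has a new ring of five atoms, running C9, N6, N2, N3, C8, with a nitrogen-nitrogen double bond inside it and neither formal charge left. C9 now bears the ester group and a hydrogen, C8 the difluoroethyl chain and a hydrogen, both as stereocentres, and N3 its methyl group.

On geometries from B3LYP-D3(BJ)/def2-SVP throughout: electronic energies in the gas phase, with barriers from the separated molecules. Between B3LYP-D3(BJ)/def2-SVP and B3LYP-D3(BJ)/def2-TZVP this step's barrier moves by +4.1 kcal/mol: from 18.2 kcal/mol to 22.3 kcal/mol. Eight of ten of the 61 steps of its class computed alike show a move between +2.3 kcal/mol and +4.9 kcal/mol, with a median of +3.3 kcal/mol: this step lies inside that span. A next step of this class computed alike: its barrier at B3LYP-D3(BJ)/def2-SVP plus the class's median, give or take 1.6 kcal/mol, is what to expect at B3LYP-D3(BJ)/def2-TZVP: it held in eight of ten or more of these steps. For this step too the sum came within the allowance: 21.5 kcal/mol, 0.8 kcal/mol from its barrier at B3LYP-D3(BJ)/def2-TZVP; without the median added the miss is 4.1 kcal/mol; this step is itself among the 61 steps counted.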